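`C/C(c1cccnc1)=[C:8]1\[CH2:6][C:7](=O)[O:2]1`

What can be read off before anything is computed? The reactant holds a four-membered ring. C6 is a methylene group, C7 carries the carbonyl oxygen, and O2 links C7 to C8. C8 bears an exocyclic double bond to a carbon with a methyl group and a pyridine ring. The step as drawn is `C/C(c1cccnc1)=[C:8]1\[CH2:6][C:7](=O)[O:2]1>>CC(c1cccnc1)=[C:8]=[CH2:6].O=[C:7]=[O:2]`. The step drawn here, read from left to right, is a loss of carbon dioxide from a 4-alkylidene beta-lactone to an allene. C6-C7 and O2-C8 break, while C6-C8 rises to a double bond and C7-O2 rises to a double bond.

What should this cost? The forecaster expected a barrier set by two sigma bonds breaking in one motion. It reasoned that the exocyclic double bond and the aryl group should lower that barrier relative to a saturated lactone. The forecaster argued that forming carbon dioxide should favour the products. Turning an alkene into a cumulated allene should give back part of that gain, so the products should still end below the reactant.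

What must be fixed before a number means anything? What follows is electronic energy at ωB97M-V/def2-TZVP on geometries from B3LYP-D3(BJ)/def2-SVP in the gas phase wherever nothing else is named, with each barrier counted from the reactant at its lowest located minimum.

How high is the saddle point? The calculation finds a barrier of 52.4 kcal/mol in electronic energy above the reactant at its lowest located minimum at ωB97M-V/def2-TZVP//B3LYP-D3(BJ)/def2-SVP in the gas phase. The blind forecast of 36.0 kcal/mol for the barrier in electronic energy above the reactant at its lowest located minimum at ωB97M-V/def2-TZVP//B3LYP-D3(BJ)/def2-SVP in the gas phase lies 16.4 kcal/mol under the calculated value.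

But which energy is meant? Counting zero-point motion brings a barrier of 49.4 kcal/mol in electronic energy with zero-point energy above the reactant at its lowest located minimum at ωB97M-V/def2-TZVP//B3LYP-D3(BJ)/def2-SVP in the gas phase. The thermal terms come next, with a barrier of 49.9 kcal/mol in enthalpy above the reactant at its lowest located minimum at ωB97M-V/def2-TZVP//B3LYP-D3(BJ)/def2-SVP in the gas phase. For free energy, the calculation arrives at a barrier of 48.2 kcal/mol in free energy (harmonic, 1 atm) above the reactant at its lowest located minimum at ωB97M-V/def2-TZVP//B3LYP-D3(BJ)/def2-SVP in the gas phase. Do the low modes matter? The check returns a barrier of 48.7 kcal/mol in free energy (low modes after Grimme, 1 atm) above the reactant at its lowest located minimum at ωB97M-V/def2-TZVP//B3LYP-D3(BJ)/def2-SVP in the gas phase.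

The standard state of a free energy is the reference to which every species is referred, a fixed pressure for a gas and a fixed molarity for a dissolved species. For the harmonic count, that reference brings a barrier of 48.2 kcal/mol in free energy (harmonic, 1 M) above the reactant at its lowest located minimum at ωB97M-V/def2-TZVP//B3LYP-D3(BJ)/def2-SVP in the gas phase. For the count after Grimme, it brings a barrier of 48.7 kcal/mol in free energy (low modes after Grimme, 1 M) above the reactant at its lowest located minimum at ωB97M-V/def2-TZVP//B3LYP-D3(BJ)/def2-SVP in the gas phase.

Where does the count start? A second zero lies at the path's own reactant end, which gives a barrier of 52.4 kcal/mol in electronic energy above the minimum at the reactant end of the path at ωB97M-V/def2-TZVP//B3LYP-D3(BJ)/def2-SVP in the gas phase.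

Where does the step lead? The step closes with a -1.4 kcal/mol reaction energy in electronic energy between the minima at the two ends of the path at ωB97M-V/def2-TZVP//B3LYP-D3(BJ)/def2-SVP in the gas phase. Beside it stands a -2.6 kcal/mol reaction energy in electronic energy between the minima at the two ends of the path at B3LYP-D3(BJ)/def2-SVP in the gas phase. A third figure is a 0.5 kcal/mol reaction energy in electronic energy between the separate, relaxed molecules of the two sides at ωB97M-V/def2-TZVP//B3LYP-D3(BJ)/def2-SVP in the gas phase. The blind forecast of -14.0 kcal/mol for the reaction energy in electronic energy between the separate, relaxed molecules of the two sides at ωB97M-V/def2-TZVP//B3LYP-D3(BJ)/def2-SVP in the gas phase lies 14.5 kcal/mol under the calculated value.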